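Methyl groups sit on both reacting carbons in `C[C:1]#[N+:8][O-:3].C/[CH:7]=[N:9]/c1ccccc1>>C[C:1]1=[N:8][O:3][C@H:7](C)[N:9]1c1ccccc1`: on C1, the carbon of the nitrile oxide, and on C7, the imine carbon, which also bears a hydrogen, while a phenyl ring sits on the imine nitrogen N9. The step drawn here, read from left to right, is a 1,3-dipolar cycloaddition of a nitrile oxide to an imine. The left side holds two separate molecules. One is acetonitrile oxide, in which C1 is triple-bonded to N8, which carries a formal positive charge, and N8 is singly bonded to O3, which carries a formal negative charge. The other is the imine of acetaldehyde and aniline, with a double bond between C7 and N9. The right side holds one neutral molecule, a five-membered ring of C1, N8, O3, C7 and N9. Two bonds are new on this side: C1-N9 forms between the nitrile oxide carbon and the imine nitrogen, and O3-C7 forms between the oxygen and the imine carbon. C1-N8 drops to a double bond, and N9-C7 drops to a single bond. N9 now has three carbon neighbours: C1, C7 and a phenyl carbon. C7 carries four different groups and is a stereocentre, drawn as one enantiomer.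

By reaction energy is meant the difference between the separate, relaxed molecules of the two sides; electronic energies in the gas phase are used throughout; one set of geometries, optimised at B3LYP-D3(BJ)/def2-SVP, serves both levels. From B3LYP-D3(BJ)/def2-SVP to B3LYP-D3(BJ)/def2-TZVP this step's reaction energy goes from -39.7 kcal/mol to -34.6 kcal/mol: a shift of +5.1 kcal/mol. Over 74 counted steps of this class, the same change of level shifts the reaction energy by +5.4 kcal/mol in the median, by +4.2 kcal/mol to +6.8 kcal/mol in eight of ten; among those counted, this step lies inside that span. On a further step of the class, the reaction energy at B3LYP-D3(BJ)/def2-TZVP is estimated as the one at B3LYP-D3(BJ)/def2-SVP plus 5.4 kcal/mol; 1.4 kcal/mol is the margin, that span's farthest reach from its median; it is the shift's spread that the margin measures: how near either level comes to the true value is another matter. For this step the rule yields -39.7 kcal/mol plus 5.4 kcal/mol, that is -34.3 kcal/mol; the value computed at B3LYP-D3(BJ)/def2-TZVP is -34.6 kcal/mol; the difference, 0.3 kcal/mol, is inside the margin.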